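Start with the groups around the reacting atoms of `C/[N:5]=[C:3](CC#N)/[CH:7]=[CH:2]\[O:8][SiH:1](C)C>>C[N:5](/[C:3](CC#N)=[CH:7]\[CH:2]=[O:8])[SiH:1](C)C`: Si1 carries a hydrogen and two methyl groups, O8 links it to the alkene carbon C2, and N5 carries a methyl group.

The step drawn here, read from left to right, is a 1,5-shift of a silyl group from oxygen to nitrogen.

What is the molecule on the left? It is an imine and a silyl enol ether in one chain: N5 is double-bonded to C3, C3 carries a cyanomethyl group and is joined to C7, C7 is double-bonded to C2, and C7 and C2 each carry one hydrogen. What is the molecule on the right? It is an enamine with an aldehyde end: C2 is the aldehyde carbon, O8 is its carbonyl oxygen, and N5 is the enamine nitrogen, which now carries the silyl group as well as its methyl group.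

Which bonds are new on the right, and which are gone? N5-Si1 forms, and O8-Si1 breaks. And the chain from N5 to O8? N5-C3 drops to a single bond, C3-C7 rises to a double bond, C7-C2 drops to a single bond, and C2-O8 rises to a double bond.

The geometries come from B3LYP-D3(BJ)/def2-SVP and stay the same at both levels; all energies are electronic energies in the gas phase; by reaction energy is meant the difference between the reactant and the product, each at its lowest located minimum. The reaction energy of this step is 2.0 kcal/mol at B3LYP-D3(BJ)/def2-SVP, 4.9 kcal/mol at B3LYP-D3(BJ)/def2-TZVP; that is a shift of +2.9 kcal/mol. For this class (38 counted steps), the shift has its median at +1.5 kcal/mol; +1.1 kcal/mol to +2.2 kcal/mol holds eight of ten; this step is not among those counted; it lies over that span. On a further step of the class, its reaction energy at B3LYP-D3(BJ)/def2-SVP plus 1.5 kcal/mol stands for the one at B3LYP-D3(BJ)/def2-TZVP, give or take 0.7 kcal/mol (how far that span reaches from its median); the margin is on the shift between the two levels alone, not on how accurate either level is. Worked on this step, 2.0 kcal/mol plus 1.5 kcal/mol makes 3.5 kcal/mol; the value computed at B3LYP-D3(BJ)/def2-TZVP is 4.9 kcal/mol, a gap of 1.4 kcal/mol, outside the margin; taken over unchanged, the value at B3LYP-D3(BJ)/def2-SVP would lie 2.9 kcal/mol from the one at B3LYP-D3(BJ)/def2-TZVP.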